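Notes to self on one step, read straight off the drawing. Start with what sits where in `C[C:4](Cl)=[C:9]=O.BrC=[C:7]=[O:6]>>C[C@:4]1(Cl)[C:9](=O)[O:6]/[C:7]1=C\Br`. The left molecule is `C[C:4](Cl)=[C:9]=O`: C4 bears a methyl group and a chlorine atom and is double-bonded to C9, and C9 in turn carries a doubly bonded oxygen with no label. The right molecule is `BrC=[C:7]=[O:6]`: C7 is double-bonded to O6 on one side and to an unlabelled carbon on the other, and that carbon bears a bromine atom and one hydrogen. So the methyl group and the chlorine sit directly on a reacting atom, while the bromine sits on the carbon next to C7. O6 is the terminal atom of its molecule.

As drawn, from left to right, this step is a [2+2] cycloaddition of two ketenes to a 4-alkylidene beta-lactone (the diketene type).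

Now the bond changes, atom by atom. Two bonds form. C4-C7 joins the substituted end carbon of the left ketene to the central carbon of the right ketene. C9-O6 joins the central carbon of the left ketene to the oxygen of the right ketene. C4-C9 drops to a single bond, and C7-O6 drops to a single bond. The double bond from C7 to the bromine-bearing carbon stays in place as drawn, and so does the carbon-oxygen double bond at C9.

The product `C[C@:4]1(Cl)[C:9](=O)[O:6]/[C:7]1=C\Br` has a four-membered ring. Going round it, the atoms are C4, C9, O6 and C7, and then back to C4. Each of the four is a labelled atom, so the whole ring is built from the reacting atoms, and the unlabelled carbon and oxygen stay outside it. In the product, C4 bears the methyl group, the chlorine, C9 and C7, which makes four different substituents, and it is drawn with a defined configuration. C9 now has its doubly bonded oxygen and O6 as neighbours, so the ring contains an ester linkage. C7 has O6 and C4 as ring neighbours and carries the bromine-bearing carbon as an exocyclic double bond.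

How far a bond has come means the share that it has made of its change in Wiberg bond order between the path's two ends; energies are electronic, at B3LYP-D3(BJ)/def2-SVP, in the gas phase, counted from the complex of the two partners. 15.8 kcal/mol is the barrier, -31.2 kcal/mol the reaction energy. The saddle point in numbers: C4-C7 1.75 Å (bond order 0.59) and C9-O6 2.66 Å (bond order 0.08). The 251 steps of its class, computed alike, have a median of 33% for how far the two forming bonds have come at the saddle point, and eight of ten lie between 26% and 44%; here it is 35% on the mean: this step lies inside that span. Halved at the median of their reaction energies, -30.8 kcal/mol, these steps show a median of 28% at the saddle points of the more downhill half and of 39% in the other half: in this class the bonds have come less far at the saddle points of the more downhill steps; this step is of the more downhill half. Its class beside two others computed alike, in the order of their median reaction energies; each gives that median and the median of how far the bonds have come at the saddle points: a 1,3-dipolar cycloaddition of a nitrile imine to an alkene, 273 steps: -56.0 kcal/mol, 23%; this step's class, 251 steps: -30.8 kcal/mol, 33%; an electrocyclic ring opening of a cyclobutene, 210 steps: -9.5 kcal/mol, 45%. In 97 of every 100 steps of this step's class the bond that stands in C4-C7's place is further along at the saddle point than the one in C9-O6's, in 0 the other way round; in 3 the two are level or no call can be made; in this step C4-C7 is the further along. Within 11 points of the median of this step's class: there lie eight of ten or more of its steps, and so much a next step of the class has to allow for; less far the more downhill that next step is.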